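`F[C:1]1=[CH:6][CH2:7][CH:8]=[CH:9][CH2:10]1>>F[c:1]1[cH:6][cH:7][cH:8][cH:9][cH:10]1.[H][H]`

`N#Cc1ccc([C:1]2=[CH:6][CH2:7][CH:8]=[CH:9][CH2:10]2)cc1>>N#Cc1ccc(-[c:1]2[cH:6][cH:7][cH:8][cH:9][cH:10]2)cc1.[H][H]`

The two reactions drawn here belong to one class: read from left to right, each is a loss of dihydrogen from a cyclohexa-1,4-diene to an arene.

What stays the same in both reactions is the ring and the bonds that change on it. Each reactant is a six-membered carbon ring with two double bonds, drawn between C1 and C6 and between C8 and C9, and these are separated by two saturated ring carbons, C7 and C10. C7 carries the hydrogen H7 and C10 carries the hydrogen H10, each alongside a further hydrogen that stays on its carbon. In both the fluoro member and the 4-cyanophenyl member, the H7-C7 bond and the C10-H10 bond break and the H7-H10 bond forms. C1 is the position that differs. In the fluoro member it bears a fluorine atom; in the 4-cyanophenyl member it bears a phenyl ring with a cyano group para to the link. This group stands on a ring carbon that neither gains nor loses any of the bonds that form or break, directly next to C10 and two bonds from C7. The six ring carbons end as an arene ring. The products are dihydrogen in both reactions, with fluorobenzene from the fluoro member and a cyano-substituted biphenyl from the 4-cyanophenyl member.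

One set of geometries, from B3LYP-D3(BJ)/def2-SVP, serves both levels; the numbers compared are electronic energies in the gas phase; a gap is called only where it is larger than 1.0 kcal/mol; the zero of both barriers is the reactant at its lowest located minimum.

For the fluoro member the barrier at B3LYP-D3(BJ)/def2-SVP is 50.2 kcal/mol, for the 4-cyanophenyl member it is 46.3 kcal/mol, a gap of 3.9 kcal/mol with the 4-cyanophenyl member as the lower.

At B3LYP-D3(BJ)/def2-TZVP one finds a barrier of 50.9 kcal/mol for the fluoro member and of 46.4 kcal/mol for the 4-cyanophenyl member, a gap of 4.5 kcal/mol with the 4-cyanophenyl member as the lower.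

The barriers move by +0.7 kcal/mol for the fluoro member and by +0.1 kcal/mol for the 4-cyanophenyl member between B3LYP-D3(BJ)/def2-SVP and B3LYP-D3(BJ)/def2-TZVP: the gap (the 4-cyanophenyl member's barrier less the fluoro member's) goes from -3.9 kcal/mol to -4.5 kcal/mol and so moves by 0.6 kcal/mol.

With 107 pairs of 71 reactions of this class counted, a gap moves by 0.1 kcal/mol in the median where a barrier moves by 0.4 kcal/mol (sizes alone), and by 0.4 kcal/mol or less in eight pairs of ten; where the gap is called at B3LYP-D3(BJ)/def2-SVP, in 45 pairs, the order holds at B3LYP-D3(BJ)/def2-TZVP in 41, turns in none and is too close to call in 4; this pair is one of those counted.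

Should a further pair of this class come up, the gap at B3LYP-D3(BJ)/def2-TZVP is estimated as the gap at B3LYP-D3(BJ)/def2-SVP, plus or minus 0.4 kcal/mol in eight cases of ten; the barriers themselves move at least twice as far: 0.4 kcal/mol in the median against 0.1 kcal/mol; how true either level is lies outside these numbers.

This pair's own move of the gap, 0.6 kcal/mol, lies beyond the 0.4 kcal/mol of eight in ten; and the order stands: the lower barrier is the 4-cyanophenyl member's at B3LYP-D3(BJ)/def2-SVP and at B3LYP-D3(BJ)/def2-TZVP.

How often such an estimate holds was counted on some computed cases of the class; for further cases it may hold less often.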